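All the forecaster had to go on was the drawing of the reaction, with the changing bonds marked, plus the level, the medium and the question; it had no number from the calculation. The drawing is `[cH:7]1[cH:8][cH:2][n:1][n:11][cH:5]1.CS[CH:3]=[CH2:6]>>CS[C@@H:3]1[C@H:5]2[CH:7]=[CH:8][C@H:2]([N:1]=[N:11]2)[CH2:6]1`.

As drawn, from left to right, this step is a Diels-Alder reaction of an azine with an alkene or allene.

Reading the labels, partner A is `[cH:7]1[cH:8][cH:2][n:1][n:11][cH:5]1`, which bears N1, C2, C5, C7, C8 and N11, and partner B is `[CH2:6]=[CH:3]SC`, which bears C3 and C6. Partner A is a six-membered ring with two adjacent nitrogens. N1 and N11 are those nitrogens, and C2 and C5 sit next to them. In partner B, C3 bears the methylthio group and C6 is the methylene end. Two bonds form, C2-C6 and C5-C3. N1-N11 rises to a double bond, C7-C8 rises to a double bond, and C6-C3 drops to a single bond. The product links C2 and C5 through N1 and N11, through C7 and C8, and through C6 and C3.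

The forecaster reasoned that the two ring nitrogens would pull electron density away from the carbons and make C2 and C5 electrophilic. It expected the methylthio group to push density onto C6. The forecaster concluded that C6 would reach for C2. From that pairing the forecaster expected C2-C6 to be distinctly shorter than C5-C3 at the transition state, with C5-C3 still quite long. The forecaster reasoned that the ring's stabilisation would have to be disrupted as the new bonds form, and that the methylthio group would be only a moderate donor. It judged that both points would weigh on the barrier. The forecaster thought the ring would give up its stabilisation only in part at the saddle point. It expected one new bond to be well along with the other still far from bonding; it concluded that the transition state would be central overall.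

Now the computed structure. The saddle point carries a single imaginary frequency of 567i cm-1. Its geometry has a C2-C6 distance of 2.00 Å at the transition state, and the forecast of 2.15 Å for C2-C6 was 0.15 Å too long, which counts as a hit. The other new bond comes in with a C5-C3 distance of 2.25 Å, and the forecast of 2.60 Å for C5-C3 was 0.35 Å too long. For scale, the finished product has a C2-C6 distance of 1.56 Å at the product end of the path and a C5-C3 distance of 1.57 Å.

Distances are one measure of the look of the transition state, and bond orders are another. For those numbers, charges are IAO charges and bond orders are Wiberg bond orders in the IAO basis, at B3LYP-D3(BJ)/def2-SVP. The two new bonds show a bond order of 0.50 for C2-C6 at the transition state and a bond order of 0.35 for C5-C3. Among the bonds already present in the partners, the saddle point has a bond order of 1.65 for N1-N11 and a bond order of 1.40 for C6-C3. Put as progress, C2-C6 has covered 52% of the way to its product bond order, and C5-C3 has covered 37% of the way to its product bond order. On average the two forming bonds stand at 45% of their change in bond order, with a synchronicity of 0.83 at the transition state. The blind forecast that the transition state would be central holds: the saddle point is central. Over the whole run, along the path the bonds change in one stage.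

Energies are what a chemist planning this step wants next. Unless the sentence names something else, read every energy as electronic energy at ωB97M-V/def2-TZVP on geometries from B3LYP-D3(BJ)/def2-SVP in the gas phase and every barrier as measured from the separated molecules. Starting with the frontier orbitals of the two partners, the gap from the HOMO of partner B to the LUMO of partner A at B3LYP-D3(BJ)/def2-SVP, 4.3 eV, is smaller than the gap from the HOMO of partner A to the LUMO of partner B at B3LYP-D3(BJ)/def2-SVP, 6.6 eV. At the saddle point, partner B has given up 0.11 e of charge at the transition state, and partner A has taken up 0.11 e of charge at the transition state.

Reaching that saddle point means bending both molecules out of their relaxed shapes. Between the two partners, the electronic distortion energy of partner B at B3LYP-D3(BJ)/def2-SVP in the gas phase, 14.9 kcal/mol, is smaller than that of partner A, 27.7 kcal/mol. On the other side of the ledger stands an electronic interaction energy of -18.0 kcal/mol between the two distorted partners at the transition state at B3LYP-D3(BJ)/def2-SVP in the gas phase. The step as a whole comes out at a -10.1 kcal/mol reaction energy at ωB97M-V/def2-TZVP//B3LYP-D3(BJ)/def2-SVP in the gas phase, in electronic energy, between the separate, relaxed molecules of the two sides.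

That leaves the height of the climb. One value for it is a 24.7 kcal/mol barrier at B3LYP-D3(BJ)/def2-SVP in the gas phase, in electronic energy, above the separated molecules. The calculation's second value is a 28.6 kcal/mol barrier at ωB97M-V/def2-TZVP//B3LYP-D3(BJ)/def2-SVP in the gas phase, in electronic energy, above the separated molecules. The blind forecast of 27.0 kcal/mol for the barrier in electronic energy above the separated molecules at ωB97M-V/def2-TZVP//B3LYP-D3(BJ)/def2-SVP in the gas phase was 1.6 kcal/mol too low, which counts as a hit.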